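The forecaster thought of the ring before anything else. What exactly stands on the page? The step as drawn is `C[n:1]1[n:7][n:6][c:8](CC(F)F)[n:2]1>>C[N-:1][N+:2]#[C:8]CC(F)F.[N:7]#[N:6]`. As drawn, from left to right, this step is a loss of dinitrogen from a 2,5-disubstituted tetrazole to a nitrile imine. Five atoms make up the ring of the reactant: N1, N7, N6, C8 and N2. The methyl group stands on N1, and the difluoroethyl group, joined through its methylene, stands on C8. The bonds C8-N6 and N1-N7 break, N7 and N6 leave as dinitrogen, and N2 stays bonded to N1 and C8.

What would it cost to take that ring apart? The forecaster reasoned that a stable ring must be undone and a high-energy nitrile imine built. It thought the methyl group would be a weak donor with a slight effect on the product end. The forecaster assumed that the fluorine atoms would withdraw only inductively through the methylene and should raise the barrier marginally.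

And the geometry at the saddle point? The forecaster reasoned that both breaking bonds should be stretched but not yet severed. It thought, mistakenly, that the carbon-nitrogen bond should be the weaker of the two in this ring and that its cleavage would relieve more (the nitrogen-nitrogen bond is in fact the weaker). C8-N6 should therefore stretch a little further than N1-N7, by that reasoning. The forecaster judged the step uphill but not steeply so, and it expected the dinitrogen fragment to be largely formed. It concluded that the transition state should be central.

Each of those claims needs a number, and each number needs its terms. Before any energy can mean anything, those terms have to be fixed: unless something else is named, an energy here is an electronic energy at ωB97X-D/def2-TZVP on geometries from B3LYP-D3(BJ)/def2-SVP in the gas phase, and a barrier is counted from the reactant at its lowest located minimum. What does the whole step cost from one side to the other? The calculation gives a reaction energy in electronic energy between the separate, relaxed molecules of the two sides at ωB97X-D/def2-TZVP//B3LYP-D3(BJ)/def2-SVP in the gas phase that comes to 28.6 kcal/mol. Is there a true saddle point between the two sides? The structure located has a single imaginary frequency of 437i cm-1. Along the path the bonds change in one stage. How high does that saddle point stand, and does the answer hang on one functional? Keeping the structures of the saddle point and of the minima on both sides as B3LYP-D3(BJ)/def2-SVP gave them, the barrier in electronic energy above the reactant at its lowest located minimum in the gas phase is 45.6 kcal/mol at B3LYP-D3(BJ)/def2-SVP, 51.9 kcal/mol at M06-2X/6-311+G(d,p), 52.2 kcal/mol at M06-2X/def2-TZVP, 52.8 kcal/mol at ωB97M-V/def2-TZVP and 53.2 kcal/mol at ωB97X-D/def2-TZVP. The blind forecast of 40.0 kcal/mol for the barrier in electronic energy above the reactant at its lowest located minimum at ωB97X-D/def2-TZVP//B3LYP-D3(BJ)/def2-SVP in the gas phase lies 13.2 kcal/mol under the calculated value.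

Next comes the carbon-nitrogen bond, where the question is how far it has stretched. The optimised structures have a C8-N6 distance of 1.36 Å at the reactant end of the path and a C8-N6 distance of 1.81 Å at the transition state. The forecast of 2.05 Å for C8-N6 is 0.24 Å longer than the calculated value.

N1-N7 is the next bond to ask about. The same path shows an N1-N7 distance of 1.32 Å at the reactant end of the path and an N1-N7 distance of 2.17 Å at the transition state. The forecast of 1.95 Å for N1-N7 is 0.22 Å shorter than the calculated value.

Distances alone leave open what has become of the bonding, and a second measure is wanted. The charges are IAO charges and the bond orders are of Wiberg's kind, in the IAO basis, at B3LYP-D3(BJ)/def2-SVP. Where does the electron density go on N1? The calculation has a charge of 0.15 e on N1 at the reactant end of the path and a charge of -0.17 e on N1 at the transition state. And on N6, the atom that leaves? The same comparison has a charge of -0.23 e on N6 at the reactant end of the path and a charge of -0.07 e on N6 at the transition state.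

What remains of the two breaking bonds at the saddle point? The structure carries C8-N6 with a bond order of 0.51 and N1-N7 with a bond order of 0.33. The two bonds that gain order stand beside them, with C8-N2 with a bond order of 1.87 and N7-N6 with a bond order of 2.52. Which motion does the imaginary mode carry? C8-N6 makes up 84% of the stretching of the two breaking bonds in the imaginary mode, and N1-N7 makes up 16% of the stretching of the two breaking bonds in the imaginary mode. How far has each breaking bond come? C8-N6 stands at 62% of its change in bond order at the transition state, and N1-N7 stands at 75% of its change in bond order. On average the two breaking bonds stand at 69% of their change in bond order, and the calculation assigns the step a synchronicity of 0.91 at the transition state. As to the look of the saddle point, the blind forecast that the transition state would be central does not hold: the transition state is late.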